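`C/[N:1]=[CH:7]/[C:4](CC#N)=[CH:6]\[O:9][SiH:5](C)C`

A methyl group sits on N1, a silyl group bearing two methyl groups and one hydrogen sits on O9, and a cyanomethyl group sits on C4, the middle atom of the chain between them: `C/[N:1]=[CH:7]/[C:4](CC#N)=[CH:6]\[O:9][SiH:5](C)C>>C[N:1](/[CH:7]=[C:4](/CC#N)[CH:6]=[O:9])[SiH:5](C)C`. As drawn, from left to right, this step is a 1,5-shift of a silyl group from oxygen to nitrogen. The reactant has an imine at one end of that chain and a silyl enol ether at the other. N1 is double-bonded to C7, C7 is singly bonded to C4, C4 is double-bonded to C6, and C6 is singly bonded to O9. C7 and C6 each bear one hydrogen. The N1-Si5 bond forms and the O9-Si5 bond breaks. N1-C7 drops to a single bond, C7-C4 rises to a double bond, C4-C6 drops to a single bond, and C6-O9 rises to a double bond. The product is an aldehyde at C6, and its nitrogen N1 now bears the silyl group beside the methyl group and C7. On geometries from B3LYP-D3(BJ)/def2-SVP throughout: electronic energies in the gas phase, with barriers from the reactant at its lowest located minimum. This step's barrier is 11.3 kcal/mol at B3LYP/def2-SVP and 7.2 kcal/mol at B3LYP-D3(BJ)/def2-SVP: it moves by -4.1 kcal/mol. Eight of ten of the 64 steps of its class computed alike show a move between -4.2 kcal/mol and -0.7 kcal/mol, with a median of -1.5 kcal/mol: this step lies inside that span. Here the allowance outweighs the class's median move, -1.5 kcal/mol; the barrier at B3LYP-D3(BJ)/def2-SVP of a next step computed alike is estimated by its barrier at B3LYP/def2-SVP with the class's median added, give or take 2.7 kcal/mol: in the class itself that held for eight of ten or more of the steps. If nothing is added, this step's barrier at B3LYP/def2-SVP is 4.1 kcal/mol off the one at B3LYP-D3(BJ)/def2-SVP; the sum with the median, 9.8 kcal/mol, is 2.6 kcal/mol off, within the allowance. This step is one of the 64 steps counted.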